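Look with me at the two molecules before any energy comes in. The diene `N#C/[CH:9]=[CH:1]/[CH:3]=[CH2:6]` carries a cyano group on C9, at one end of its four reacting carbons, while the other end, C6, is a plain methylene. Its partner `C/[CH:7]=[CH:2]/C#N` has a methyl group on C7 and a cyano group on C2. What must happen to reach `C[C@H:7]1[CH2:6][CH:3]=[CH:1][C@H:9](C#N)[C@@H:2]1C#N`? C6-C7 forms and C9-C2 forms, which closes a ring. Within the diene, C6-C3 drops to a single bond, C1-C9 drops to a single bond, and C3-C1 rises to a double bond. In the partner, C7-C2 drops to a single bond. At the transition state the reacting atoms form a ring of six atoms, and the arrangement is endo.

Now ask how high the barrier is. You will find that the question needs sharpening. Counted from where? With which method? In which surroundings? Let us fix a convention: the level is ωB97M-V/def2-TZVP//B3LYP-D3(BJ)/def2-SVP in the gas phase and the energies are given in electronic energy, unless something else is named; a barrier is counted from the separated molecules.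

With that settled, the calculation gives a barrier of 22.9 kcal/mol in electronic energy above the separated molecules at ωB97M-V/def2-TZVP//B3LYP-D3(BJ)/def2-SVP in the gas phase.

What if you start the count from the two partners already sitting side by side? For that starting point the same saddle point has a barrier of 24.1 kcal/mol in electronic energy above the complex of the two partners at ωB97M-V/def2-TZVP//B3LYP-D3(BJ)/def2-SVP in the gas phase.

How far apart are the two zeros at the level of the geometry itself? There, counted from the complex of the two partners the barrier in electronic energy at B3LYP-D3(BJ)/def2-SVP in the gas phase is 2.0 kcal/mol higher than counted from the separated molecules. One caution: in a basis of this size each partner borrows the other's basis functions once the two are close, which lowers the complex and the transition state by a few kcal/mol against the separated molecules (basis-set superposition).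

Next, keep every geometry as it is and change only the method. What does each one return? You see that with the saddle point and the minima on both sides kept as optimised at B3LYP-D3(BJ)/def2-SVP, the barrier in electronic energy above the separated molecules in the gas phase comes to 16.8 kcal/mol at B3LYP-D3(BJ)/def2-SVP, 20.3 kcal/mol at B3LYP-D3(BJ)/def2-TZVP, 22.0 kcal/mol at M06-2X/def2-TZVP, 20.7 kcal/mol at ωB97X-D/def2-SVP and 22.9 kcal/mol at ωB97M-V/def2-TZVP.

Take the shifts against the geometry's own level one at a time. To begin, going from B3LYP-D3(BJ)/def2-SVP to B3LYP-D3(BJ)/def2-TZVP//B3LYP-D3(BJ)/def2-SVP, in electronic energy in the gas phase, raises the barrier, counted from the separated molecules, by 3.5 kcal/mol. With another functional, going from B3LYP-D3(BJ)/def2-SVP to M06-2X/def2-TZVP//B3LYP-D3(BJ)/def2-SVP, in electronic energy in the gas phase, raises the barrier, counted from the separated molecules, by 5.2 kcal/mol. Staying in the same basis, going from B3LYP-D3(BJ)/def2-SVP to ωB97X-D/def2-SVP//B3LYP-D3(BJ)/def2-SVP, in electronic energy in the gas phase, raises the barrier, counted from the separated molecules, by 3.9 kcal/mol.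

And what do the surroundings do? For one continuum, going from the gas phase to a conductor-like polarizable continuum model of toluene at B3LYP-D3(BJ)/def2-SVP, in electronic energy, moves the barrier, counted from the separated molecules, by 0.0 kcal/mol, which counts as about the same. For the other, going from the gas phase to a conductor-like polarizable continuum model of acetonitrile at B3LYP-D3(BJ)/def2-SVP, in electronic energy, moves the barrier, counted from the separated molecules, by 0.2 kcal/mol, which counts as about the same.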